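`[CH:7]#[N+:8][NH-:2].CC(C)N(C)[C:5]#[N:3]`

Take the ring of five reacting atoms at the saddle point of this step: C7, N8, N2, C5 and N3. Here is the reaction that brings them into that ring: `[CH:7]#[N+:8][NH-:2].CC(C)N(C)[C:5]#[N:3]>>CC(C)N(C)[c:5]1[nH:2][n:8][cH:7][n:3]1`. As drawn, from left to right, this step is a 1,3-dipolar cycloaddition of a nitrile imine to a nitrile. What do you have on the left? The nitrile imine `[CH:7]#[N+:8][NH-:2]` is a chain of three heavy atoms. C7 carries one hydrogen and a triple bond to N8; N8 bears the positive formal charge and a single bond to N2; N2 bears the negative formal charge and one hydrogen. The nitrile `CC(C)N(C)[C:5]#[N:3]` has its triple bond between C5 and N3, and C5 is attached to an amine nitrogen that carries a methyl group and an isopropyl group. Which new bonds do you need? Two of them: C7-N3 forms between the carbon end of the nitrile imine and the nitrile nitrogen, and N2-C5 forms between its nitrogen end and the nitrile carbon. And the two triple bonds? C7-N8 and N3-C5 are triple on the left and ring bonds on the right. What is new in the product `CC(C)N(C)[c:5]1[nH:2][n:8][cH:7][n:3]1`? A neutral ring of five atoms, three nitrogens and two carbons, with a hydrogen on N2, a hydrogen on C7 and the amine nitrogen on C5. In this class two molecules meet at the saddle point; its barriers here are measured from the separated molecules, at B3LYP-D3(BJ)/def2-SVP, on that level's own geometries and harmonic frequencies, each gas ideal at 1 atm, 298.15 K. To reach a free energy of activation the electronic barrier is corrected for zero-point energy, for thermal enthalpy and, through minus the temperature times its change, for entropy. In electronic energy the barrier is 5.6 kcal/mol, in free energy 17.8 kcal/mol: this step's correction comes to +12.2 kcal/mol. At the saddle point the two partners travel and tumble as one body; the free motion that is lost shows in the entropy term, +11.4 kcal/mol by itself. +13.2 kcal/mol is the median correction over 39 of the class's steps, and +12.2 kcal/mol to +14.0 kcal/mol holds four in five of them; the step told here lies at the lower end of that range. Adding 13.2 kcal/mol to the electronic barrier of each of these steps gave the one in free energy to within 1.0 kcal/mol in at least four cases in five: the margin to keep. The rule's answer for this step is 18.8 kcal/mol, the calculated barrier 17.8 kcal/mol; they part by 1.0 kcal/mol: inside the margin.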